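`[Pd+:6](<-[P:5](C(C)(C)C)(C(C)(C)C)C(C)(C)C)(<-[OH:3][B-:1](O)([c:2]1ccc(cc1)F)O)[c:4]1cc(cc2C(=O)N[C@H](Nc12)c1c[nH]nc1-c1ccccc1)C`

The bond Pd6-C2 forms and the bond C2-B1 breaks in this step: `[Pd+:6](<-[P:5](C(C)(C)C)(C(C)(C)C)C(C)(C)C)(<-[OH:3][B-:1](O)([c:2]1ccc(cc1)F)O)[c:4]1cc(cc2C(=O)N[C@H](Nc12)c1c[nH]nc1-c1ccccc1)C>>[Pd:6]([c:4]1c2c(cc(c1)C)C(=O)N[C@@H](c1c[nH]nc1-c1ccccc1)N2)(<-[OH:3][B:1](O)O)([c:2]1ccc(cc1)F)<-[P:5](C(C)(C)C)(C(C)(C)C)C(C)(C)C`. The change drawn is a transmetalation from boron to palladium. At the start, Pd6 carries a formal positive charge and holds C4, a carbon of a methyl-bearing benzene ring. That ring is fused to a ring containing an amide and an aminal carbon, and the aminal carbon carries a pyrazole with a phenyl group on it. P5 belongs to tri-tert-butylphosphine. O3 links Pd6 to B1, which carries a formal negative charge, further hydroxyl groups and C2, the ipso carbon of a fluorophenyl ring with fluorine opposite C2. This fluorophenyl ring is the group that moves. C2 leaves B1 for Pd6. At the end, both formal charges are gone, and B1 sits among its oxygens alone, with O3 still on Pd6. OrbMol v2 (a neural network potential) provided both energies and geometries. The drawing leaves several matters open. Does the moving carbon already touch the metal before the transfer? Which atoms face each other on Pd6 at the saddle? How far has C2 travelled there? How much energy does the passage cost, and where does the end lie against the start? At the start C2 is bound to B1 and already reaches the fourth site on Pd6. The angle Pd6-C2-B1 runs from 81° at the start to 76° in the transition state. At the transition state the four atoms on Pd6 pair off, C2 across from P5 and O3 across from C4. Pd6-C2 stands at 2.14 Å in the transition structure, against 2.37 Å at the start and 2.03 Å at the end. At the start C2-B1 is 1.65 Å, at the saddle point 2.02 Å. B1-O3 passes from 1.53 Å through 1.46 Å at the transition state to 1.40 Å. Pd6-O3 moves from 2.20 Å at the start to 2.23 Å in the transition structure. The angle P5-Pd6-C2 passes from 171° at the saddle point to 169° at the end. The potential aims to copy ωB97M-V in def2-TZVPD. Pd6-P5 is 2.34 Å at the start, 2.41 Å at the saddle point and 2.50 Å at the end. Gas-phase electronic energy is meant, measured from the first minimum, where nothing else is named. The step has a barrier of 11.0 kcal/mol in electronic energy. The barrier is that of one starting conformer. The thermal treatment gives 9.9 kcal/mol as the free energy of activation at 298 K (Grimme's treatment of low modes). The end minus the start comes to -0.1 kcal/mol in electronic energy, and the two count as level. In free energy at 298 K the end lies at -2.3 kcal/mol against the start. Just this one step of the cycle was computed.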